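`FC(F)(F)c1c[n:7][c:3]([N:1]=[N+:2]=[N-:6])s1`

The azide group sits on C3 and the ring nitrogen N7 stands right beside it in `FC(F)(F)c1c[n:7][c:3]([N:1]=[N+:2]=[N-:6])s1>>FC(F)(F)c1c[n:7]2[n:6][n:2][n:1][c:3]2s1`. As drawn, from left to right, this step is an azide-tetrazole ring closure. The left-hand molecule is a thiazole, a five-membered ring with one sulfur and one nitrogen, and a trifluoromethyl group stands on the ring carbon bonded to sulfur. Its azide is a chain of three nitrogens: N1 is bonded to the ring, N2 in the middle carries the formal plus charge, and N6 at the tip carries the formal minus charge. The right-hand molecule is a fused bicycle, two five-membered rings sharing one bond, and the new ring holds four nitrogens. The one new bond is N7-N6, where the tip of the azide closes onto the ring nitrogen. No bond is gone from the drawing, and the product is drawn with no formal charges. What changes beyond the new bond is how the bonds at C3 and N1 are drawn. C3-N7 and N1-N2 each drop to a single bond, and C3-N1 rises to a double bond. Both reaction energies are taken between the reactant and the product, each at its lowest located minimum, the reactant side's energy being taken off the product side's; throughout this class one molecule becomes another; geometries, harmonic frequencies and energies are all computed at B3LYP-D3(BJ)/def2-SVP in the gas phase. The correction of this step is +0.9 kcal/mol: its reaction energy is 8.6 kcal/mol in electronic energy and 9.5 kcal/mol with zero-point energy. Every vibration keeps some energy even at absolute zero, its zero-point energy; no molecule is gained or lost here, so the correction reflects stiffer or softer vibrations, not more or fewer of them. Leaving the class aside and counting all 14,077 computed steps in which one molecule becomes another, none larger than 26 non-hydrogen atoms, the median of the corrections is 0.0 kcal/mol and four in five fall between -0.9 kcal/mol and +1.8 kcal/mol; without a class to go by, the estimate is the electronic reaction energy itself, give or take 1.8 kcal/mol. In this class by itself 401 steps are counted: a median correction of +1.0 kcal/mol, with four in five from +0.9 kcal/mol to +1.7 kcal/mol; this step's own correction lies at the lower end of that range. For a further step of the class: add 1.0 kcal/mol to its electronic reaction energy to obtain the one with zero-point energy; margin 0.7 kcal/mol, that range's farthest reach from its median; it is the correction's spread that the margin measures: how accurate the reaction energy is at this level is another matter. Worked on this step, the rule by the count of molecules keeps 8.6 kcal/mol; computed: 9.5 kcal/mol; 0.9 kcal/mol apart, inside the count's margin of 1.8 kcal/mol. With the class known, 8.6 kcal/mol plus 1.0 kcal/mol comes to 9.6 kcal/mol, which leaves 0.1 kcal/mol to the computed 9.5 kcal/mol, inside the class's margin of 0.7 kcal/mol; of the two the class's rule lands nearer.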